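`[C@@H]12C[C@H]2C[C@@H](C#N)N1C([C@@H:1](N)[CH:5]1[CH2:6][CH2:3][N:7]([CH2:2][CH2:4]1)C(NC(C)(C)C)=O)=O`

A: The rings first: a piperidine at one end, and at the other a pyrrolidine fused to a cyclopropane along a shared carbon-carbon bond. The link between them is the carbon C1, which sits on C5 of the piperidine and carries an amino group and an amide carbonyl. The amide nitrogen belongs to the pyrrolidine, and a nitrile sits on the pyrrolidine carbon next to that nitrogen.

B: Here it is: `[C@@H]12C[C@H]2C[C@@H](C#N)N1C([C@@H:1](N)[CH:5]1[CH2:6][CH2:3][N:7]([CH2:2][CH2:4]1)C(NC(C)(C)C)=O)=O`. The moving part runs along C3-C6-C5-C4-C2-N7, and N7 bonds back to C3 to complete the ring.

A: The motion is a piperidine ring passing out of its chair.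

B: N7 carries a urea, and the far nitrogen of that urea holds a tert-butyl group. The source of both energies and geometries is OrbMol v2, a neural network potential.

A: C1 on C5 is axial in the starting chair. The ring sets out as a chair and ends as a twist-boat.

B: The forecaster started from cyclohexane, whose chair had to cross a crest with several ring torsions nearly eclipsed. N7 carried the urea and looked nearly planar, so the forecaster judged the ring already flattened there and the torsions around N7 softer, which trimmed the cost a little. C2 and C3 bore no substituents, and the tert-butyl group stayed remote as a spectator. The large group on C5 seemed to press on hydrogens across the ring in the starting form, and the forecaster saw that repulsion easing as the ring distorted, which cut the climb further. The amino group and amide carbonyl were allowed small reorientations, with any internal hydrogen bond as noise, while the bicyclic amide and nitrile followed passively. The forecaster settled on a barrier a little below that of cyclohexane.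

A: The potential was built to copy ωB97M-V/def2-TZVPD.

B: The path starts from this chair, which need not be the lower one.

A: The scale is gas-phase electronic energy, from the starting form.

B: The calculation yields a barrier of 4.5 kcal/mol.

A: The barrier rests on one initial conformer.

B: On the barrier the forecaster gave 9.3 kcal/mol, which is 4.8 kcal/mol too high.

A: What does the ring do along the way?

B: The total pucker of the ring is 0.54 Å in the chair, 0.60 Å in the transition state and 0.76 Å in the twist-boat.

A: And what happens at N7, the atom carrying the urea?

B: The total of the bond angles around N7 reads 360° at the saddle, against about 355° in the chair and about 355° in the twist-boat.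

A: How do the two ends of the path compare?

B: The end minus the start comes to -0.5 kcal/mol, and the two count as level.

A: What was left out?

B: Other ways out of this chair, and the other chair, were not computed.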